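`[F:7][C:5][F:6].FC(F)(F)[C:4]#[C:3]Oc1ccccc1`

C5-C4 and C5-C3 are the bonds to be made in `[F:7][C:5][F:6].FC(F)(F)[C:4]#[C:3]Oc1ccccc1>>FC(F)(F)[C:4]1=[C:3](Oc2ccccc2)[C@@:5]1([F:7])[F:6]`, and the drawing marks no bond as broken. The step drawn here, read from left to right, is an addition of a singlet carbene to an alkyne (a cyclopropene forms). The carbene `[F:7][C:5][F:6]` is difluorocarbene: its carbon, C5, is divalent, bonded to F6 and F7 and to nothing else, and it carries no formal charge. The alkyne `FC(F)(F)[C:4]#[C:3]Oc1ccccc1` is internal, with no hydrogen on either carbon of its triple bond, and its two ends bear different groups. C3 carries a phenoxy group, joined through the oxygen atom. C4 carries a trifluoromethyl group, joined through that group's carbon atom. Both new bonds meet at the one atom C5, and each carbon of the triple bond takes one of them. No atom is lost, and the single product holds every atom of both molecules. In the product `FC(F)(F)[C:4]1=[C:3](Oc2ccccc2)[C:5]1([F:7])[F:6]`, C3, C4 and C5 form a three-membered ring. C4-C3, a triple bond in the alkyne, is a double bond in that ring, and C3 and C4 are each bonded to C5. C5 is now a saturated ring carbon with four bonds, two to fluorine and two to the ring carbons.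

One level throughout, B3LYP-D3(BJ)/def2-SVP, gas phase, geometries and harmonic frequencies included; in this class two molecules meet at the saddle point; each barrier is taken from the separated molecules. No vibration is ever at rest; what all of them keep at absolute zero is the zero-point energy, and its change enters the barrier. This step's barrier is 2.4 kcal/mol in electronic energy and 3.2 kcal/mol with zero-point energy: a correction of +0.8 kcal/mol. Four in five of 94 counted steps of the class show a correction from +0.6 kcal/mol to +0.9 kcal/mol, median +0.8 kcal/mol; this step's correction lies inside that range. A margin of 0.2 kcal/mol around the electronic barrier plus 0.8 kcal/mol took in at least four in five of these steps: keep it for a further step. Applied here the rule yields 3.2 kcal/mol, the calculation 3.2 kcal/mol; that leaves 0.0 kcal/mol, which is inside the margin.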